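`N[CH2:1][OH:10].C[NH:6][N:8]=[O:2]`

On seeing the structures, the forecaster pictured one cyclic transfer of two hydrogens, with C1 handing H1 to N8 and O10 handing H10 to O2. It reasoned that the amino and hydroxyl groups on C1 would push electron density toward the departing H1. The forecaster judged that the step would be clearly downhill and well organised. It expected the barrier to be mainly the cost of partly breaking the carbon-hydrogen bond. C1-H1 should be clearly stretched at the saddle point, and H1-N8 should remain somewhat longer than its final value. The forecaster assumed that the two transfers would be roughly synchronous, and that the saddle point would sit close to the middle of the path.

What has to be known before any of this can be weighed? The plainest thing comes at the start: which atoms sit on which molecule. Partner A is `N[CH2:1][OH:10]`, which bears C1, H10, H1 and O10, and partner B is `C[NH:6][N:8]=[O:2]`, which bears O2, N6 and N8. As drawn, partner A carries an amino group and a hydroxyl group on C1, and partner B carries a methylamino group on N8 and a double bond from N8 to O2. In the same step H1-N8 and H10-O2 form, C1-H1 and O10-H10 break, C1-O10 rises to a double bond and N8-O2 drops to a single bond.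

How far has the hydrogen on carbon really moved from its place? Partner A starts out with C1-H1 at 1.11 Å at the reactant end of the path. The calculation then finds C1-H1 at 1.37 Å at the transition state. The forecast of 1.30 Å for C1-H1 came out 0.07 Å too short, which counts as a hit.

And what of the new bond on the other side of that same hydrogen? Partner B ends up carrying H1-N8 at 1.02 Å at the product end of the path. On the way there the path passes through H1-N8 at 1.25 Å at the transition state. The forecast of 1.40 Å for H1-N8 came out 0.15 Å too long.

The second hydrogen still has to be checked. H10 starts out with O10-H10 at 0.97 Å at the reactant end of the path. Next comes O10-H10 at 1.09 Å at the transition state, with H10-O2 at 1.34 Å.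

How can four different bonds be put on one scale? Bond orders offer one, and the charges are IAO charges and the bond orders are of Wiberg's kind, in the IAO basis, at B3LYP-D3(BJ)/def2-SVP. On the carbon side, C1-H1 has made 58% of its change in bond order at the transition state, and H1-N8 has made 57% of its change in bond order. On the oxygen side, O10-H10 has made 35% of its change in bond order, and H10-O2 has made 38% of its change in bond order. The transfers are thus less synchronous than the forecaster assumed, with H1 further along than H10. On average the four forming and breaking bonds stand at 47% of their change in bond order. The blind forecast that the transition state would be central holds: the saddle point is central.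

What happens meanwhile in the frame of heavy atoms? Here the saddle point has C1-O10 with a bond order of 1.20 at the transition state, N8-O2 with a bond order of 1.26 and N6-N8 with a bond order of 1.07.

Does charge cross between the two molecules, and in which direction? Partner A has given up 0.31 e of charge at the transition state, and partner B has taken up 0.31 e of charge at the transition state. Which pair of frontier orbitals stands closer? The gap from the HOMO of partner A to the LUMO of partner B at B3LYP-D3(BJ)/def2-SVP, 5.8 eV, is smaller than the gap from the HOMO of partner B to the LUMO of partner A at B3LYP-D3(BJ)/def2-SVP, 7.6 eV.

What remains is the cost, and a cost needs a convention: energies are given in electronic energy at ωB97M-V/def2-TZVP//B3LYP-D3(BJ)/def2-SVP in the gas phase, unless something else is named, and a barrier is counted from the complex of the two partners. What does it take to bend each molecule into its shape at the saddle point? Partner A pays with an electronic distortion energy of partner A of 37.7 kcal/mol at B3LYP-D3(BJ)/def2-SVP in the gas phase. Partner B contributes an electronic distortion energy of partner B of 12.2 kcal/mol at B3LYP-D3(BJ)/def2-SVP in the gas phase. Against these stands an electronic interaction energy of -23.1 kcal/mol between the two distorted partners at the transition state at B3LYP-D3(BJ)/def2-SVP in the gas phase.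

How high, then, is the saddle point itself? The calculation gives a 26.7 kcal/mol barrier in electronic energy above the separated molecules at B3LYP-D3(BJ)/def2-SVP in the gas phase. Its second figure is a 47.0 kcal/mol barrier in electronic energy above the complex of the two partners at ωB97M-V/def2-TZVP//B3LYP-D3(BJ)/def2-SVP in the gas phase. The blind forecast of 24.0 kcal/mol for the barrier in electronic energy above the complex of the two partners at ωB97M-V/def2-TZVP//B3LYP-D3(BJ)/def2-SVP in the gas phase came out 23.0 kcal/mol too low.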